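`C[C@H:6]1[C:9](=O)[CH:8]=[C:2]1c1ccccn1>>C/[CH:6]=[C:2](\c1ccccn1)[CH:8]=[C:9]=O`

`C[C@@H:6]1[C:9](=O)[CH:8]=[C:2]1c1cccnc1>>C/[CH:6]=[C:2](\c1cccnc1)[CH:8]=[C:9]=O`

As drawn, from left to right, either reaction is an electrocyclic ring opening of a cyclobutenone to a vinylketene.

What stays the same in the 2-pyridyl member and the 3-pyridyl member is the reacting core. Each reactant is a four-membered carbon ring holding a ketone and one double bond. Around the ring run C2, C8, C9 and C6: C2 and C8 share the double bond, C9 carries the carbonyl oxygen, and C6 carries a methyl group and a hydrogen. In both reactions the bond C9-C6 breaks and the ring opens. No bond forms between atoms that were apart. In the same step, C2-C6 rises to a double bond, C8-C2 drops to a single bond, and C9-C8 rises to a double bond. The one group that is changed is the pyridyl ring on C2. C2 is no end of the breaking bond; it is bonded directly to C6, which is one end. In the 2-pyridyl member the ring carbon attached to C2 is bonded to the ring nitrogen; in the 3-pyridyl member one ring carbon stands between them. Each product is an open-chain vinylketene: C8 and C9 are the ketene carbons, C2 and C6 share the alkene double bond, and the pyridyl ring stays on C2.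

Two barriers that lie 1.0 kcal/mol or less apart count as too close to call; both members' barriers are counted from the reactant at its lowest located minimum; the barriers are told in electronic energy, in the gas phase; no structure is optimised anew for either level: the geometries are those of B3LYP-D3(BJ)/def2-SVP.

At B3LYP-D3(BJ)/def2-SVP one finds a barrier of 25.7 kcal/mol for the 2-pyridyl member and of 25.0 kcal/mol for the 3-pyridyl member; at 0.7 kcal/mol apart the two are too close to call.

At ωB97M-V/def2-TZVP the calculation gives 28.9 kcal/mol for the 2-pyridyl member and 27.8 kcal/mol for the 3-pyridyl member: the 3-pyridyl member has the lower one, by 1.1 kcal/mol.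

The change from B3LYP-D3(BJ)/def2-SVP to ωB97M-V/def2-TZVP moves the 2-pyridyl member's barrier by +3.2 kcal/mol and the 3-pyridyl member's by +2.8 kcal/mol; with its sign, as the 3-pyridyl member's barrier less the 2-pyridyl member's, the gap reads -0.7 kcal/mol and then -1.1 kcal/mol: a move of 0.4 kcal/mol.

Across 350 counted pairs of 307 reactions in this class, by size, the median move is 3.1 kcal/mol for a barrier and 0.5 kcal/mol for a gap, and eight gaps of ten move by 0.9 kcal/mol or less; the order that is called at B3LYP-D3(BJ)/def2-SVP, in 237 pairs, stands at ωB97M-V/def2-TZVP in 192, is turned round in none and is too close to call in 45; this pair is one of those counted.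

With a further pair of the class in view, carry the gap over from B3LYP-D3(BJ)/def2-SVP to ωB97M-V/def2-TZVP unchanged and allow 0.9 kcal/mol, which covers eight cases of ten; a single barrier is another matter: its median move, 3.1 kcal/mol, is at least twice the gap's, 0.5 kcal/mol; what is counted is how the change of level carries through a pair, not the error of either level.

For this pair the gap's move is 0.4 kcal/mol: within the 0.9 kcal/mol of eight in ten; and an order that cannot be called at B3LYP-D3(BJ)/def2-SVP is called at ωB97M-V/def2-TZVP: the lower barrier is the 3-pyridyl member's.

How often such an estimate holds was counted on some computed cases of the class; for further cases it may hold less often.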